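Student: How high is the barrier for this four-centre loss of formaldehyde, and where does its transition state sit between the two sides?

Here is the problem as it is set. The reaction is `[H]/N=[C:3](/C)[O:1][CH2:4][O:7]NC>>[O:1]=[CH2:4].[H]/N=[C:3](/C)[O:7]NC`. The convention for the answer: barriers are counted from the reactant as the data set optimised it on its own; unless something else is named they are given in electronic energy, in the gas phase, at B3LYP-D3/TZVP. The energies are the RGD1 data set's own, at B3LYP-D3/TZVP; the set assigned the saddle point to this reaction with a trained classifier and reports no path followed from it at a DFT level; bond orders and charges are ours, at B3LYP-D3(BJ)/def2-SVP on the data set's geometries. Wanted are the barrier and the position of the transition state.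

Read the structures as drawn. In the reactant the imidate carbon C3 carries an imine nitrogen, a methyl group and the oxygen O1. O1 is bonded to the methylene carbon C4, and C4 is bonded to O7, which carries the methylamino nitrogen. In the products C4 and O1 make up formaldehyde, and O7 is bonded to C3. So C3-O7 forms, C3-O1 breaks, C4-O7 breaks, and C4-O1 rises to a double bond. The four reacting atoms C3, O1, C4 and O7 form a ring of four atoms at the saddle point.

What would one guess for the height? The forecaster reasoned that a ring of four atoms gives poor orbital overlap and should therefore cost a lot of energy. It reasoned that the lone pairs on the oxygen atoms and on the imine nitrogen would lend the step a polar, acyl-transfer character, so that the barrier should stay below that of a purely hydrocarbon shift of the same kind. The calculation gives a 59.1 kcal/mol barrier in electronic energy at B3LYP-D3/TZVP in the gas phase (above the reactant as the data set optimised it on its own). On this point, the blind forecast of 42.0 kcal/mol for the barrier in electronic energy at B3LYP-D3/TZVP in the gas phase (above the reactant as the data set optimised it on its own) came out 17.1 kcal/mol too low.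

The two sides come next. The calculation gives a reaction energy of 12.9 kcal/mol in electronic energy at B3LYP-D3/TZVP in the gas phase (between the molecules of the two sides, each as the data set optimised it on its own). For the way back it gives a 46.1 kcal/mol reverse barrier in electronic energy at B3LYP-D3/TZVP in the gas phase (above the separate products, each as the data set optimised it on its own).

Now the geometry of the ring. The forecaster expected C3-O1 to be only moderately stretched, since it thought the imine nitrogen would stabilise C3 as O1 departs. It expected C4-O7 to be the more advanced of the two breaking bonds, because it pictured the carbonyl group of formaldehyde as already forming. The saddle point shows 1.84 Å for C3-O7 and 2.07 Å for C3-O1 and 1.69 Å for C4-O7 at the transition state. For the bond at the imidate carbon, the forecast of 1.85 Å for C3-O1 came out 0.22 Å too short. For the bond at the methylene carbon, the forecast of 2.05 Å for C4-O7 came out 0.36 Å too long.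

How far has each bond come? A word on the measures: the charges are IAO charges and the bond orders are of Wiberg's kind, in the IAO basis, at B3LYP-D3(BJ)/def2-SVP on the data set's geometries. For the two breaking bonds, C3-O1 stands at 76% of its change in bond order at the transition state, and C4-O7 stands at 41% of its change in bond order. The forecaster's guess that C4-O7 would be the more advanced of the two did not hold. For the forming bond, C3-O7 stands at 43% of its change in bond order. The formaldehyde unit shows a C4-O1 bond order of 1.38. Over the ring as a whole, on average the three forming and breaking bonds stand at 53% of their change in bond order. On the position asked for, the transition state is central.

The answer: a barrier of 59.1 kcal/mol in electronic energy at B3LYP-D3/TZVP in the gas phase (above the reactant as the data set optimised it on its own); a central transition state.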